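On seeing `[H]/N=[C:7](/C)[CH:9](N)[C:8](=[O:4])[N:6]=[CH2:1]` and `[H]/N=[C:7](/C)[N+:6](=[CH2:1])/[C:8]([O-:4])=[CH:9]/N`, the forecaster thought of a migration: the imidoyl carbon C7 would leave the saturated carbon C9 and travel to the nitrogen N6 across the carbonyl carbon C8. As drawn, C9-C7 breaks and C7-N6 forms. In the product N6 carries a formal positive charge and O4 a formal negative one.

What would the product cost? The forecaster reasoned that separated charges find no stabilising surroundings in a gas-phase molecule. It expected the product to lie above the reactant, and it thought that the neighbouring amino and methyl groups would help without offsetting the charge separation.

What would the transition state look like? The forecaster pictured C7 bridging C9 and N6 in a small closed arrangement with C8. It reasoned that such a shift of a carbon should be poorly allowed, and it thought that the imine double bond on C7 could soften the difficulty without removing it. From the tight geometry and the costly product the forecaster concluded that the climb would be hard.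

Where on the path would the saddle point fall? The forecaster argued that a product lying above the reactant should lend its features to the transition state. It expected the new bond to nitrogen to be fairly developed, and it expected the old carbon-carbon bond to be stretched.

Now the geometry. The bond to be broken starts from a C9-C7 distance of 1.54 Å at the reactant end of the path, and the bond to be made ends at a C7-N6 distance of 1.45 Å at the product end of the path. The optimised saddle point, with a single imaginary frequency of 445i cm-1, shows a C7-N6 distance of 1.90 Å at the transition state. On this length, the forecast of 1.90 Å for C7-N6 is exactly the calculated value and counts as a hit. The other changing bond is found with a C9-C7 distance of 2.35 Å. The forecast of 2.10 Å for C9-C7 is 0.25 Å shorter than the calculated value.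

How far have the two bonds come? A word on terms: by bond order is meant the Wiberg bond order in the IAO basis, by charge the IAO charge, at B3LYP-D3(BJ)/def2-SVP. The saddle point has a C7-N6 bond order of 0.42 at the transition state and a C9-C7 bond order of 0.22. In terms of progress, C7-N6 stands at 44% of its change in bond order, while C9-C7 stands at 77% of its change in bond order. In the calculation, on average the two forming and breaking bonds stand at 61% of their change in bond order. As to the place of the saddle point, the blind forecast that the transition state would be late holds: the saddle point is late.

How high is the climb? The convention comes once: unless something else is named, an energy here is an electronic energy at ωB97M-V/def2-TZVP on geometries from B3LYP-D3(BJ)/def2-SVP in the gas phase, and a barrier is counted from the minimum at the reactant end of the path. Between the two ends the calculation gives a reaction energy of 33.5 kcal/mol in electronic energy between the minima at the two ends of the path at ωB97M-V/def2-TZVP//B3LYP-D3(BJ)/def2-SVP in the gas phase. The step has a barrier in electronic energy above the minimum at the reactant end of the path at ωB97M-V/def2-TZVP//B3LYP-D3(BJ)/def2-SVP in the gas phase that comes to 62.2 kcal/mol. For the height, the blind forecast of 42.0 kcal/mol for the barrier in electronic energy above the minimum at the reactant end of the path at ωB97M-V/def2-TZVP//B3LYP-D3(BJ)/def2-SVP in the gas phase lies 20.2 kcal/mol under the calculated value.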